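The reactant `CO[C:2](=O)[C@@:4]1(C)[CH:6]=[CH:7][CH:8]=[C:1]1C1CC1` has a five-membered ring of carbon atoms. C4 is its one saturated ring carbon, and it carries two groups: a methyl group and the ester group, bound through its carbonyl carbon C2. The ring neighbours of C4 differ in what they bear. C6 has a hydrogen atom, and C1 has the cyclopropyl group. C6 and C7 are joined by a double bond, as are C8 and C1.

From this one structure the ester group can move to either neighbour of C4, and C2-C4 breaks in both cases. The shift onto the substituted carbon is drawn as `CO[C:2](=O)[C@@:4]1(C)[CH:6]=[CH:7][CH:8]=[C:1]1C1CC1>>CO[C:2](=O)[C@@:1]1(C2CC2)[C:4](C)=[CH:6][CH:7]=[CH:8]1`. Here C2-C1 forms and the ester group comes to rest on C1 beside the cyclopropyl group. C4-C6 and C8-C7 rise to double bonds, and C1-C8 and C7-C6 drop to single bonds. The shift away from the group is drawn as `CO[C:2](=O)[C@@:4]1(C)[CH:6]=[CH:7][CH:8]=[C:1]1C1CC1>>CO[C:2](=O)[C@@H:6]1[C:4](C)=[C:1](C2CC2)[CH:8]=[CH:7]1`. Here C2-C6 forms, and C6 then bears the ester group and its hydrogen atom. C4-C1 and C7-C8 rise to double bonds, and C6-C7 and C8-C1 drop to single bonds. Each product again has one saturated ring carbon, and the methyl and cyclopropyl groups stay on the atoms that bore them at the start.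

The forecaster reasoned that bonding C2 to C1 would build a quaternary carbon next to C4. It reasoned that the cyclopropyl group would stand against the incoming ester group in the tight bridging geometry. The forecaster reasoned that the step onto C6 would run downhill, and that the transition state would share some of that relief. The forecaster expected that the shift away from the group would have the lower barrier, and it guessed a size for the gap.

What follows is electronic energy at ωB97M-V/def2-TZVP on geometries from B3LYP-D3(BJ)/def2-SVP in the gas phase, with each barrier counted from the reactant at its lowest located minimum, wherever nothing else is named. The blind forecast that the shift away from the group path would have the lower barrier holds: the barrier in electronic energy above the reactant at its lowest located minimum at ωB97M-V/def2-TZVP//B3LYP-D3(BJ)/def2-SVP in the gas phase on the shift onto the substituted carbon path, 33.6 kcal/mol, is higher than that on the shift away from the group path, 31.4 kcal/mol. As to the size of the gap, the blind forecast of 3.0 kcal/mol for the gap by which the shift away from the group path would lie below the other, both barriers taken in electronic energy above the reactant at its lowest located minimum at ωB97M-V/def2-TZVP//B3LYP-D3(BJ)/def2-SVP in the gas phase, came out 0.8 kcal/mol too large, which counts as a hit.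

In the calculation, the shift away from the group path is favoured over the shift onto the substituted carbon path, of the paths computed. Stated as a single figure, the barrier in electronic energy above the reactant at its lowest located minimum at ωB97M-V/def2-TZVP//B3LYP-D3(BJ)/def2-SVP in the gas phase of the shift onto the substituted carbon path lies 2.2 kcal/mol above that of the shift away from the group path.

What do the two transition states look like? The bond orders are of Wiberg's kind, in the IAO basis and the charges are IAO charges, at B3LYP-D3(BJ)/def2-SVP. The transition state is central in both paths. At the new bond of each path, C2-C1 stands at 43% of its change in bond order at the transition state of the shift onto the substituted carbon path, while C2-C6 stands at 49% of its change in bond order at the transition state of the shift away from the group path. At C2 on the path toward C6, C2-C4 and C2-C6 are about equally far along at the transition state of the shift away from the group path. The bond that breaks and the atoms it joins give one common account: the two paths are about the same in the share of its change in bond order that C2-C4 has made, the charge on C2 and the charge on C4, all at the transition state.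

The contrast lies at the two termini, the atoms that receive C2. The optimised transition states show a charge of 0.01 e on C1 at the transition state of the shift onto the substituted carbon path and a charge of -0.15 e on C6 at the transition state of the shift away from the group path.

The paths end in the two products `COC(=O)[C@]1(C2CC2)C=CC=C1C` and `COC(=O)[C@H]1C=CC(C2CC2)=C1C`. Between these end points, the reaction energy in electronic energy between the reactant and the product, each at its lowest located minimum at ωB97M-V/def2-TZVP//B3LYP-D3(BJ)/def2-SVP in the gas phase on the shift onto the substituted carbon path, 1.3 kcal/mol, is higher than that on the shift away from the group path, -1.0 kcal/mol. For comparison with the barriers given above, the barrier in electronic energy above the reactant at its lowest located minimum at B3LYP-D3(BJ)/def2-SVP in the gas phase on the shift away from the group path, 29.4 kcal/mol, is lower than that on the shift onto the substituted carbon path, 31.4 kcal/mol.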